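`[CH3:4][OH:8].COC[C:1](c1ccc(C(F)(F)F)cc1)=[O:6]>>[CH2:4]=[O:8].COC[C@@H:1](c1ccc(C(F)(F)F)cc1)[OH:6]`

`[CH3:4][OH:8].COC[C:1](c1cccc(C(F)(F)F)c1)=[O:6]>>[CH2:4]=[O:8].COC[C@@H:1](c1cccc(C(F)(F)F)c1)[OH:6]`

Read from left to right, both reactions drawn here are of one class: each is an uncatalysed transfer of two hydrogens from an alcohol to a carbonyl group.

What stays the same in both reactions is the reacting core. Methanol is the alcohol: its carbon is C4, its oxygen is O8, and the two hydrogens that take part are H4 on C4 and H8 on O8. The other partner is an aryl ketone. Its carbonyl carbon is C1, its carbonyl oxygen is O6, and C1 also carries a methoxymethyl chain and a benzene ring. In both reactions H4-C4 and O8-H8 break, while H4-C1 and H8-O6 form. C4-O8 rises to a double bond and C1-O6 drops to a single bond.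

The one thing changed is the place of a trifluoromethyl group on the ring. In the 4-(trifluoromethyl)phenyl member it stands at the para position, on the ring carbon opposite the one bonded to C1. In the 3-(trifluoromethyl)phenyl member it stands at the meta position, with one ring carbon between it and the ring carbon bonded to C1. In neither member does the group sit on an atom whose bonds change, or on an atom next to one.

Each reaction gives formaldehyde, built from C4, O8 and the two hydrogens left on C4. The other product is a secondary alcohol in which C1 bears the former H4 and O6 bears the former H8, with the methoxymethyl chain and the substituted ring as they were in the ketone.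

The zero of both barriers is the separated molecules; the kind of energy and the medium stay the same throughout: electronic energy, in the gas phase; each structure is the one optimised at B3LYP-D3(BJ)/def2-SVP, whatever the level of its energy; two barriers that lie 1.0 kcal/mol or less apart count as too close to call.

At B3LYP-D3(BJ)/def2-SVP the calculation gives 23.6 kcal/mol for the 4-(trifluoromethyl)phenyl member and 22.0 kcal/mol for the 3-(trifluoromethyl)phenyl member: the two lie 1.6 kcal/mol apart, and the 3-(trifluoromethyl)phenyl member has the lower barrier.

At B3LYP-D3(BJ)/def2-TZVP one finds a barrier of 28.6 kcal/mol for the 4-(trifluoromethyl)phenyl member and of 27.3 kcal/mol for the 3-(trifluoromethyl)phenyl member, a gap of 1.3 kcal/mol with the 3-(trifluoromethyl)phenyl member as the lower.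

With the change of level the 4-(trifluoromethyl)phenyl member's barrier moves by +5.0 kcal/mol and the 3-(trifluoromethyl)phenyl member's by +5.3 kcal/mol: the gap (the 3-(trifluoromethyl)phenyl member's barrier less the 4-(trifluoromethyl)phenyl member's) goes from -1.6 kcal/mol to -1.3 kcal/mol and so moves by 0.3 kcal/mol.

Taking the counted pairs of the class together, 250 pairs of 226 reactions, a barrier's move has a median size of 5.5 kcal/mol, a gap's move one of 0.4 kcal/mol, and eight of ten gaps move by no more than 0.8 kcal/mol; where the gap is called at B3LYP-D3(BJ)/def2-SVP, in 136 pairs, the order holds at B3LYP-D3(BJ)/def2-TZVP in 104, turns in none and is too close to call in 32; this pair is one of those counted.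

When a further pair of the class is taken up, the estimate of the gap at B3LYP-D3(BJ)/def2-TZVP is the gap at B3LYP-D3(BJ)/def2-SVP, to within 0.8 kcal/mol in eight cases of ten; against a gap's 0.4 kcal/mol, a barrier's own median move is 5.5 kcal/mol: twice as much or more; these numbers are on the change of level alone, not on how true either level is.

For this pair the gap's move is 0.3 kcal/mol: within the 0.8 kcal/mol of eight in ten; the pair's order holds: the 3-(trifluoromethyl)phenyl member has the lower barrier at B3LYP-D3(BJ)/def2-SVP and at B3LYP-D3(BJ)/def2-TZVP.

How often such an estimate holds was counted on some computed cases of the class; for further cases it may hold less often.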